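`Cl[C:2](=[CH2:1])/[CH:6]=[CH:5]\[CH3:4]`

Start with what sits where: chlorine is on C2, right beside the methylene end C1, and a methyl group, C4, hangs on C5 at the opposite end of the chain. The step as drawn: `Cl[C:2](=[CH2:1])/[CH:6]=[CH:5]\[CH3:4]>>Cl/[C:2]([CH3:1])=[CH:6]/[CH:5]=[CH2:4]`. As drawn, from left to right, this step is a [1,5]-sigmatropic hydrogen shift.

Reactant first, `[CH2:1]=[C:2](Cl)/[CH:6]=[CH:5]\[CH3:4]`: an open chain of five carbons, read in the order C1, C2, C6, C5, C4. Two double bonds, C2-C1 and C5-C6, are joined by the single bond C6-C2. Across C5-C6, the drawing puts C2 and C4 on the same side. Hydrogen count along the chain: C1 has two, C2 none, C6 one, C5 one, C4 three, the former H4 among them. C2 bears chlorine, C1 and C6. C4 is the one saturated carbon here. The molecule is neutral, with no formal charges and no ring.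

Now the changes. H4-C4 breaks and H4-C1 forms, so H4 ends up at the opposite end of the chain. In the same step, C4-C5 rises to a double bond, C5-C6 drops to a single bond, C6-C2 rises to a double bond, and C2-C1 drops to a single bond. The bond from C2 to chlorine stays as drawn.

What is new in the product, `[CH2:4]=[CH:5]/[CH:6]=[C:2](\[CH3:1])Cl`: the double bonds are now C4-C5 and C6-C2, C4 is a methylene end, and C1 is a methyl group holding the former H4. C2 bears chlorine and that methyl group, with the methyl group drawn on the same side of C6-C2 as C5.

On geometries from B3LYP-D3(BJ)/def2-SVP throughout: electronic energies in the gas phase, with barriers from the reactant at its lowest located minimum. From B3LYP/def2-SVP to B3LYP-D3(BJ)/def2-SVP this step's barrier goes from 33.9 kcal/mol to 33.1 kcal/mol: by -0.8 kcal/mol. The 502 steps of its class computed alike show -1.2 kcal/mol in the median for that change, eight of ten between -2.9 kcal/mol and +0.6 kcal/mol: this step lies inside that span. Add the class's median to a barrier at B3LYP/def2-SVP: in eight of ten or more of these steps the sum lay within 1.8 kcal/mol of the barrier at B3LYP-D3(BJ)/def2-SVP; on a next step of the class allow for as much. On this step itself 33.9 kcal/mol with the median added gives 32.7 kcal/mol, 0.4 kcal/mol from the 33.1 kcal/mol at B3LYP-D3(BJ)/def2-SVP: within that allowance.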